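`CC(C)(C)O/[CH:5]=[CH:8]/[CH2:6][N:4]=[N+:2]=[N-:1]>>CC(C)(C)O[C@H:5]([CH:8]=[CH2:6])[N:1]=[N+:2]=[N-:4]`

`CC(C)(C)/[CH:5]=[CH:8]/[CH2:6][N:4]=[N+:2]=[N-:1]>>CC(C)(C)[C@@H:5]([CH:8]=[CH2:6])[N:1]=[N+:2]=[N-:4]`

As drawn, from left to right, either reaction is a [3,3]-sigmatropic shift of an allylic azide (Winstein rearrangement).

One group separates the two structures: the tert-butoxy member carries a tert-butoxy group on C5, and the tert-butyl member carries a tert-butyl group on that same atom. The tert-butoxy group is joined to C5 through its oxygen, the tert-butyl group through its quaternary carbon. The rest of the two reactants is drawn alike. Each molecule has a chain of three carbons, C5, C8 and C6, with a double bond between C5 and C8. C6 is a methylene carbon and bears the azide group through N4, and the azide runs from N4 through N2 to the terminal N1. In both reactions the bond N1-C5 forms and the bond N4-C6 breaks. C5-C8 drops to a single bond, and C6-C8 rises to a double bond. The changed group therefore stands on an atom that gains a bond. In each product, C5 is a stereocentre bearing the changed group, one hydrogen, the azide group attached through N1, and a vinyl group made up of C8 and C6. N4 is the terminal azide nitrogen there, and C6 is a terminal methylene carbon.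

Electronic energy and the level B3LYP-D3(BJ)/def2-SVP hold for every barrier here; no structure is optimised anew in the solvent model: the geometries are the gas-phase ones; gaps of 1.0 kcal/mol or less are left uncalled; the zero of both barriers is the reactant at its lowest located minimum.

In the gas phase the barrier is 19.9 kcal/mol for the tert-butoxy member and 23.5 kcal/mol for the tert-butyl member: the tert-butoxy member has the lower one, by 3.6 kcal/mol.

For the tert-butoxy member the barrier in a conductor-like polarizable continuum model of acetonitrile is 16.9 kcal/mol, for the tert-butyl member it is 22.0 kcal/mol; between the two lies a gap of 5.1 kcal/mol, the tert-butoxy member being the lower.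

The barriers move by -3.0 kcal/mol for the tert-butoxy member and by -1.5 kcal/mol for the tert-butyl member between the gas phase and the conductor-like model of acetonitrile; taken as the tert-butyl member's barrier less the tert-butoxy member's, the gap is +3.6 kcal/mol in the gas phase and +5.1 kcal/mol in the conductor-like model of acetonitrile, a move of 1.5 kcal/mol.

Across 106 counted pairs of 82 reactions in this class, a barrier's move has a median size of 1.6 kcal/mol, a gap's move one of 1.3 kcal/mol, and eight of ten gaps move by no more than 1.9 kcal/mol; of the 92 pairs whose gap is called in the gas phase, the order is kept in the conductor-like model of acetonitrile by 88, turned round by none and too close to call for 4; this pair is one of those counted.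

As for a further pair of this class, carry the gap over from the gas phase to the conductor-like model of acetonitrile unchanged and allow 1.9 kcal/mol, which covers eight cases of ten; a barrier by itself moves by 1.6 kcal/mol in the median, more than a gap (1.3 kcal/mol) but less than twice as far; none of these numbers says how accurate the continuum model is.

This pair's own move of the gap, 1.5 kcal/mol, lies within the 1.9 kcal/mol of eight in ten; the tert-butoxy member has the lower barrier in the gas phase and in the conductor-like model of acetonitrile alike: the order holds.

How often such an estimate holds was counted on some computed cases of the class; for further cases it may hold less often.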